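`[CH2:8]=[O+:2][O-:1].C1CC1[CH:9]=[CH2:4]>>C1CC1[C@H:9]1[O:1][O:2][CH2:8][CH2:4]1`

`[CH2:8]=[O+:2][O-:1].CSc1ccc([CH:9]=[CH2:4])cc1>>CSc1ccc([C@H:9]2[O:1][O:2][CH2:8][CH2:4]2)cc1`

One class holds both reactions shown: taken from left to right as drawn, either one is a 1,3-dipolar cycloaddition of a carbonyl oxide to an alkene.

The single change between the two structures is the group on C9: a cyclopropyl group in the cyclopropyl member, a 4-(methylthio)phenyl group in the 4-(methylthio)phenyl member. On the left-hand side of each reaction stand two molecules. One is the same carbonyl oxide in both, a chain of C8, O2 and O1 with a formal plus charge on O2 and a formal minus charge on O1. The other is an alkene, with C9 double-bonded to the terminal carbon C4. The right-hand side of each reaction is one neutral molecule, a five-membered ring of three carbons and two adjacent oxygens. Two bonds are new there: C8-C4 and O1-C9. C8-O2 drops to a single bond, C4-C9 drops to a single bond, and the formal charges on O2 and O1 are gone. No bond of the left-hand side is gone altogether. The changed group sits directly on C9, one of the atoms whose bonds change: on an alkene carbon on the left, on the ring carbon bonded to O1 and C4 on the right. The cyclopropyl group joins C9 through one of its ring carbons. The 4-(methylthio)phenyl group joins C9 through a benzene ring carbon, and its sulfur stands at the ring position opposite that carbon.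

The four reaction energies are computed at B3LYP-D3(BJ)/def2-SVP for the gas phase; either member's reaction energy is a difference between the separate, relaxed molecules of the two sides: right-hand side less left-hand side; neither kind of energy has structures of its own: structures and harmonic frequencies are those of B3LYP-D3(BJ)/def2-SVP; lower means more negative or less positive, and a lower member is named only where the two differ by more than 1.0 kcal/mol; the conditions behind a free energy are an ideal gas at 1 atm for each molecule, and 298.15 K; both reactions join two molecules into one; the entropy lost with the free motion of two molecules enters only the free energy, with a plus sign.

In electronic energy, -68.2 kcal/mol is computed as the reaction energy of the cyclopropyl member, -65.5 kcal/mol as that of the 4-(methylthio)phenyl member, so that the cyclopropyl member lies 2.7 kcal/mol lower.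

Taken in free energy, the reaction energy is -50.3 kcal/mol in the cyclopropyl member's case and -48.0 kcal/mol in the 4-(methylthio)phenyl member's, so that the cyclopropyl member lies 2.3 kcal/mol lower.

Subtracting the cyclopropyl member's reaction energy from the 4-(methylthio)phenyl member's gives the energy of a formal exchange: the 4-(methylthio)phenyl member's reaction forwards, the cyclopropyl member's backwards.

The cyclopropyl member's reaction energy shifts by +17.9 kcal/mol between electronic energy and free energy; the 4-(methylthio)phenyl member's shifts by +17.5 kcal/mol: the difference goes from +2.7 kcal/mol to +2.3 kcal/mol, a change of 0.4 kcal/mol.

For this class the count runs over 196 pairs, which draw on 175 reactions: by size, reaction energies shift by 17.9 kcal/mol in the median and differences change by 0.4 kcal/mol; eight in ten differences change by no more than 0.8 kcal/mol; 136 pairs can be ranked in electronic energy, and in free energy the ranking is unchanged in 121, reversed in none and lost, as too close, in 15; this pair is part of that count.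

If a further pair from the class is to be judged, carry the difference in electronic energy over unchanged; eight times out of ten the difference in free energy lies within 0.8 kcal/mol of that; of the 136 ranked pairs the ranking survives in 121; single reaction energies are shifted at least twice as much, 17.9 kcal/mol against 0.4 kcal/mol in the median; what is measured is the change of the kind of energy, not the error of the harmonic treatment.

Held against that rule, this pair's difference changes by 0.4 kcal/mol, within the rule's 0.8 kcal/mol; and the cyclopropyl member keeps the lower reaction energy from electronic energy to free energy.

How often such an estimate holds was counted on some computed cases of the class; for further cases it may hold less often.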